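Which bonds are lost and which are new when the ring of this reactant comes apart into two molecules, and what is each molecule? Next to the reacting atoms of `Clc1ccc([C:8]2=[C:6](Cl)[C:10](=[O:5])[C:7](=[O:4])[O:2]2)cc1>>[O+:4]#[C-:7].Clc1ccc([C:8](=[O:2])[C:6](Cl)=[C:10]=[O:5])cc1` stand a chlorine on C6 and a para-chlorophenyl group on C8. As drawn, from left to right, this step is a loss of carbon monoxide from a furan-2,3-dione to an alpha-oxoketene.

The reactant `[O:4]=[C:7]1[O:2][C:8](c2ccc(Cl)cc2)=[C:6](Cl)[C:10]1=[O:5]` is a five-membered ring of four carbons and one oxygen. O2 links C7 to C8, C8 is double-bonded to C6, and C6 is bonded to C10, which closes the ring through its bond to C7. Each of the two neighbouring ring carbons C7 and C10 carries a doubly bonded oxygen outside the ring, O4 on C7 and O5 on C10. No ring atom carries a hydrogen.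

The product side holds two molecules. Carbon monoxide `[C-:7]#[O+:4]` consists of C7 and O4 alone, drawn with a triple bond, a positive formal charge on O4 and a negative one on C7. The alpha-oxoketene `[O:5]=[C:10]=[C:6](Cl)[C:8](=[O:2])c1ccc(Cl)cc1` is an open chain of C8, C6 and C10, with O2 on C8 and O5 on C10. C10 has two neighbours in this molecule, C6 and O5, and is drawn with two double bonds.

Two bonds break, O2-C7 and C7-C10: these are the two ring bonds at C7. Between atoms that were apart in the reactant, no bond forms. O2-C8 rises to a double bond, and C6-C8 drops to a single bond. C10-C6 rises to a double bond. C7-O4, drawn double in the reactant, is drawn triple in the product.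

All energies are electronic energies in the gas phase; by reaction energy is meant the difference between the separate, relaxed molecules of the two sides; one set of geometries, optimised at B3LYP-D3(BJ)/def2-SVP, serves both levels. This step's reaction energy reads 25.9 kcal/mol at B3LYP/def2-SVP and 29.0 kcal/mol at B3LYP-D3(BJ)/def2-SVP: a shift of +3.1 kcal/mol. Among the 350 steps counted for this class, the shift has a median of +3.0 kcal/mol, eight of ten from +2.6 kcal/mol to +3.2 kcal/mol; among those counted, this step lies inside that span. With a further step of this class in hand, its reaction energy at B3LYP/def2-SVP plus 3.0 kcal/mol stands for the one at B3LYP-D3(BJ)/def2-SVP, usually to within 0.4 kcal/mol (how far that span reaches from its median); the margin is on the shift between the two levels alone, not on how accurate either level is. Worked on this step, 25.9 kcal/mol plus 3.0 kcal/mol makes 28.9 kcal/mol, where B3LYP-D3(BJ)/def2-SVP gives 29.0 kcal/mol; the difference, 0.1 kcal/mol, is inside the margin.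

How often such an estimate holds was counted on some computed cases of the class; for further cases it may hold less often.

On the same geometries the more reliable ωB97M-V/def2-TZVP gives this step a reaction energy of +20.4 kcal/mol.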